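`c1ccc([C:5]#[N+:7][S-:3])cc1.C[C:1](c1ccco1)=[CH2:9]`

What does it do to this ring closure when the methoxy group on C1 is replaced by a 2-furyl ring?

Let us begin with the drawing and take it slowly. The reaction of the 2-furyl member is `c1ccc([C:5]#[N+:7][S-:3])cc1.C[C:1](c1ccco1)=[CH2:9]>>C[C@:1]1(c2ccco2)[C:5](c2ccccc2)=[N:7][S:3][CH2:9]1`. In `c1ccc([C:5]#[N+:7][S-:3])cc1` a phenyl group sits on C5, C5 is triply bonded to N7, and N7 carries S3. As drawn, N7 has a formal positive charge and S3 a formal negative one. In the alkene `C[C:1](c1ccco1)=[CH2:9]`, C1 bears a methyl group and the 2-furyl ring, while C9 is the bare methylene end. The methoxy member keeps that partner, and its alkene is `CO[C:1](C)=[CH2:9]`, with a methoxy group on C1 in place of the ring. So the group that varies stands directly on an atom that gains a bond, and its neighbour C9 gains one too. Two bonds form, C5-C1 and S3-C9. The drawn product `C[C@@]1(c2ccco2)CSN=C1c1ccccc1` holds a five-membered ring that contains sulfur and nitrogen.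

What would a chemist foresee from these drawings alone? The forecaster expected both groups to feed electrons into the double bond. It reasoned that the methoxy oxygen would pass its lone pair directly to the alkene. The forecaster thought that this would activate C9 strongly and would support positive character on C1. It reasoned that the 2-furyl ring would dilute its donation over the ring system. The forecaster assumed that the ring would also lose conjugation with the vinyl unit as C1 pyramidalised. The forecaster concluded that the methoxy member would have the lower barrier, and it guessed a size for the gap.

Here the level is ωB97M-V/def2-TZVP//B3LYP-D3(BJ)/def2-SVP in the gas phase, energies are told in electronic energy and a barrier is measured from the separated molecules, save where something else is named. The blind forecast that the methoxy member would have the lower barrier does not hold: the barrier in electronic energy above the separated molecules at ωB97M-V/def2-TZVP//B3LYP-D3(BJ)/def2-SVP in the gas phase for the 2-furyl member, 9.5 kcal/mol, is lower than that for the methoxy member, 16.6 kcal/mol. On the size of the gap, the blind forecast of 2.5 kcal/mol for the gap by which the methoxy member would lie below the other, both barriers taken in electronic energy above the separated molecules at ωB97M-V/def2-TZVP//B3LYP-D3(BJ)/def2-SVP in the gas phase, came out 9.6 kcal/mol too large. Stated from one member to the other, the barrier in electronic energy above the separated molecules at ωB97M-V/def2-TZVP//B3LYP-D3(BJ)/def2-SVP in the gas phase of the 2-furyl member lies 7.1 kcal/mol below that of the methoxy member.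

Now let us look inside each transition state. The changed group sits on C1. The bond to look at now is C5-C1. C5-C1 at the transition state of the 2-furyl member, 2.32 Å, is longer than that bond at the transition state of the methoxy member, 2.24 Å. By bond order is meant the Wiberg bond order in the IAO basis, at B3LYP-D3(BJ)/def2-SVP. On that same bond, C5-C1 has made 28% of its change in bond order at the transition state of the 2-furyl member, and C5-C1 has made 33% of its change in bond order at the transition state of the methoxy member.

The other new bond, S3-C9, joins the sulfur to the methylene end. S3-C9 at the transition state of the 2-furyl member, 2.49 Å, is shorter than that bond at the transition state of the methoxy member, 2.60 Å. In bond order, the share of its change in bond order that S3-C9 has made at the transition state of the methoxy member, 33%, is smaller than that at the transition state of the 2-furyl member, 40%.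

Now step back and view the whole path. In position along it, the transition state is early in both members. At the end of the step, the reaction energy in electronic energy between the separate, relaxed molecules of the two sides at ωB97M-V/def2-TZVP//B3LYP-D3(BJ)/def2-SVP in the gas phase for the methoxy member, -45.3 kcal/mol, is higher than that for the 2-furyl member, -46.8 kcal/mol. For the two barriers once again, the barrier in electronic energy above the separated molecules at B3LYP-D3(BJ)/def2-SVP in the gas phase for the methoxy member, 11.2 kcal/mol, is higher than that for the 2-furyl member, 6.5 kcal/mol.

And the S3-C9 distance at the transition state: does it go along with the barrier?

In this pair the lower barrier in electronic energy above the separated molecules at ωB97M-V/def2-TZVP//B3LYP-D3(BJ)/def2-SVP in the gas phase goes with the shorter S3-C9 distance at the transition state.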